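Look at the two molecules as drawn before you think about any energy. The diene `FC(F)(F)/[CH:2]=[CH:3]/[CH:9]=[CH2:5]` carries a trifluoromethyl group on C2, while its other end, C5, is a plain methylene carbon. Between them sit C3 and C9. The partner, `O=C1OC(=O)[CH:4]=[CH:1]1`, is a five-membered cyclic anhydride, and each of its two alkene carbons, C1 and C4, stands next to a carbonyl group.

Which bonds must change? C5-C1 forms, and C2-C4 forms. Inside the diene, C5-C9 drops to a single bond and C3-C2 drops to a single bond, while C9-C3 rises to a double bond. In the anhydride, C1-C4 drops to a single bond. You arrive at `O=C1OC(=O)[C@H:1]2[CH2:5][CH:9]=[CH:3][C@@H:2](C(F)(F)F)[C@@H:4]12`, in which C2 still bears the trifluoromethyl group. At the saddle point the reacting atoms form a ring of six atoms, and the arrangement located is the endo one.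

Now you need an energy, and an energy needs a convention. Here it is: energies are given in electronic energy at B3LYP-D3(BJ)/def2-SVP in the gas phase, unless something else is named, and a barrier is counted from the separated molecules. The saddle point and the minima on both sides were optimised at that level, and every other level you meet below is a single point on those geometries.

How high is the barrier, and how does the number differ once the level is changed? At the geometry's own level the step shows a barrier in electronic energy above the separated molecules at B3LYP-D3(BJ)/def2-SVP in the gas phase that comes to 7.5 kcal/mol. And across the whole step? The calculation finds a reaction energy in electronic energy between the separate, relaxed molecules of the two sides at B3LYP-D3(BJ)/def2-SVP in the gas phase that comes to -44.3 kcal/mol.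

What does the dispersion term contribute? Here, at B3LYP-D3(BJ)/def2-SVP, in electronic energy, the D3(BJ) dispersion term lowers the barrier, counted from the separated molecules, by 11.8 kcal/mol. With that term left out you get a barrier in electronic energy above the separated molecules at B3LYP/def2-SVP//B3LYP-D3(BJ)/def2-SVP in the gas phase that comes to 19.3 kcal/mol.

Next, keep that name and exchange the basis set. On the same geometries the step has a barrier in electronic energy above the separated molecules at B3LYP/6-31G(d)//B3LYP-D3(BJ)/def2-SVP in the gas phase that comes to 19.0 kcal/mol. Against the geometry's own level, in electronic energy in the gas phase, the change from B3LYP-D3(BJ)/def2-SVP to B3LYP/6-31G(d)//B3LYP-D3(BJ)/def2-SVP raises the barrier, counted from the separated molecules, by 11.5 kcal/mol.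

Stay with that basis set and take the next name. You now read a barrier in electronic energy above the separated molecules at M06-2X/6-31G(d)//B3LYP-D3(BJ)/def2-SVP in the gas phase that comes to 9.6 kcal/mol. As for the shift, in electronic energy in the gas phase, the change from B3LYP-D3(BJ)/def2-SVP to M06-2X/6-31G(d)//B3LYP-D3(BJ)/def2-SVP raises the barrier, counted from the separated molecules, by 2.1 kcal/mol.

One level remains. It returns a barrier in electronic energy above the separated molecules at ωB97M-V/def2-TZVP//B3LYP-D3(BJ)/def2-SVP in the gas phase that comes to 15.4 kcal/mol. For this one, in electronic energy in the gas phase, the change from B3LYP-D3(BJ)/def2-SVP to ωB97M-V/def2-TZVP//B3LYP-D3(BJ)/def2-SVP raises the barrier, counted from the separated molecules, by 7.9 kcal/mol.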